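Start with what sits on the reacting atoms in `c1ccc(/[CH:2]=[CH:1]/[CH:8]=[CH:4]/COC[CH:5]=[CH2:3])nc1>>c1ccc([C@@H:2]2[CH2:3][C@@H:5]3COC[C@@H:4]3[CH:8]=[CH:1]2)nc1`. C2 carries a pyridine ring, joined through the ring carbon next to the nitrogen. C4 carries a methylene that leads through an oxygen and another methylene to C5. C3 is the bare methylene end of the double bond to C5, and C1 and C8 link C2 to C4 along the chain of conjugated double bonds.

As drawn, from left to right, this step is an intramolecular Diels-Alder reaction.

You can read the changes off the drawing. Two bonds form, C4-C5 and C2-C3. In the same step C4-C8, C1-C2 and C5-C3 each drop to a single bond, and C8-C1 rises to a double bond. The drawn product has a six-membered carbon ring fused to a five-membered ring that holds the oxygen.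

What would you expect from the structures alone? The forecaster reasoned that the short tether would hold C4 and C5 close. It expected the pyridine ring to leave C2-C3 long at the transition state. The forecaster concluded that C4-C5 would run clearly ahead of C2-C3. It still expected both bonds to be partly formed at one saddle point, in a single stage. The forecaster pictured that saddle point as central, midway between reactant and product. It reasoned that the reaction would be essentially unactivated, so it expected the step to need thermal energy.

Now you can walk the path. For all that comes, energies are given in electronic energy at B3LYP-D3(BJ)/def2-SVP in the gas phase, unless something else is named, and a barrier is counted from the minimum at the reactant end of the path. By bond order is meant the Wiberg bond order in the IAO basis.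

Keep your eye on C4-C5 and C2-C3 on the climb: 27% into the stretch of the path in which the bonds change, the electronic energy at B3LYP-D3(BJ)/def2-SVP in the gas phase stands at 13.7 kcal/mol above the minimum at the reactant end of the path; C4-C5 is 2.42 Å long (bond order 0.14), C2-C3 is 2.45 Å long (0.15).

Where does the transition state lie? The transition state comes at 46% of the stretch of the path in which the bonds change. The blind forecast that the transition state would be central does not hold: judged by how far the bond changes have come, the transition state is early.

How high is that saddle point? The calculation gives a barrier of 17.4 kcal/mol in electronic energy above the minimum at the reactant end of the path at B3LYP-D3(BJ)/def2-SVP in the gas phase, and beside it a barrier of 21.5 kcal/mol in electronic energy above the minimum at the reactant end of the path at ωB97M-V/def2-TZVP//B3LYP-D3(BJ)/def2-SVP in the gas phase. The blind forecast of 24.0 kcal/mol for the barrier in electronic energy above the minimum at the reactant end of the path at B3LYP-D3(BJ)/def2-SVP in the gas phase came out 6.6 kcal/mol too high.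

Do the two new bonds change one after the other? The blind forecast that C4-C5 would change before C2-C3 along the path does not hold: along the path C4-C5 and C2-C3 change together. C4-C5 is half changed at 54% of the stretch of the path in which the bonds change, and C2-C3 is half changed at 55% of that stretch.

How many stages does the path have? The blind forecast that the path would run in one stage holds: the path has a single stage.

Further on, look again at C4-C5 and C2-C3: 98% into the stretch of the path in which the bonds change, the electronic energy at B3LYP-D3(BJ)/def2-SVP in the gas phase stands at 20.9 kcal/mol below the minimum at the reactant end of the path; C4-C5 is 1.65 Å long (bond order 0.92), C2-C3 is 1.69 Å long (0.92).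

The point at 98% of that stretch is not the path's end: its energy stands 13.0 kcal/mol above the minimum at the product end of the path. The step as a whole comes with a -33.9 kcal/mol reaction energy in electronic energy between the minima at the two ends of the path at B3LYP-D3(BJ)/def2-SVP in the gas phase.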